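Start with the groups at the reacting atoms, read off the drawn reaction: `COC(=O)[N-:3]/[N+:2](C)=[N:5]/C.C1C[CH:1]=[CH:7]O1>>COC(=O)[N:3]1[N:2](C)[N:5](C)[C@H:7]2OCC[C@@H:1]12`. As drawn, from left to right, this step is a 1,3-dipolar cycloaddition of an azimine to an alkene.

The azimine is a chain of three nitrogens, N3, N2 and N5. N3 is the terminal nitrogen with the formal negative charge, and it bears a methoxycarbonyl group: a carbonyl carbon joined to N3, with a methoxy oxygen on that same carbon. N2 is the central nitrogen; it has the formal positive charge and bears a methyl group. N5 is the other terminal nitrogen, doubly bonded to N2, and it bears a methyl group of its own. The two ends of the chain differ: one has the carbonyl group, the other a methyl group.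

The alkene is dihydrofuran, a five-membered ring of four carbons and one oxygen. Its double bond is C1-C7. C7 carries the ring oxygen and one hydrogen. C1 carries one hydrogen and is joined to a ring methylene, and a second methylene closes the ring onto the oxygen. The two alkene carbons differ as well: one bears oxygen, the other carbon.

Now the changes. Two bonds form: N5-C7, joining the methyl end of the chain to the oxygen-bearing alkene carbon, and N3-C1, joining the carbonyl end to the other alkene carbon. N5-N2 drops to a single bond, and C7-C1 drops to a single bond. The product carries no formal charges. Its new ring is five-membered, built from N3, N2, N5, C7 and C1, and fused to the oxygen ring along C1-C7; N3 keeps the methoxycarbonyl group, and C7 and C1 are drawn as defined stereocentres.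

Electronic energies in the gas phase, barriers from the separated molecules; both levels on geometries from B3LYP-D3(BJ)/def2-SVP. This step's numbers are for its endo transition state. -9.9 kcal/mol: by so much this step's barrier moves from B3LYP/def2-SVP, 13.9 kcal/mol, to B3LYP-D3(BJ)/def2-SVP, 4.0 kcal/mol. For that change the class's median is -10.3 kcal/mol over 154 steps computed alike; eight of ten lie between -11.6 kcal/mol and -8.5 kcal/mol; this step lies inside that span. What to allow for on a next step of this class computed alike: 1.8 kcal/mol around the barrier at B3LYP/def2-SVP with the class's median added, as in eight of ten or more of these steps. For this step too the sum came within the allowance: 3.6 kcal/mol, 0.4 kcal/mol from its barrier at B3LYP-D3(BJ)/def2-SVP. B3LYP-D3(BJ)/def2-SVP puts this step's barrier too low: on the same geometries ωB97M-V/def2-TZVP gives 13.4 kcal/mol.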